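A: On the reacting atoms of `O=[C:3]1[CH2:9][C@@H:6](c2ccoc2)[O:1]1>>O=[C:3]=[O:1].c1cc([CH:6]=[CH2:9])co1`, C3 bears the carbonyl oxygen, C9 is a methylene carbon with two hydrogens, and C6 bears one hydrogen and a furan ring.

B: How is that furan ring attached?

A: Through a ring carbon that has no bond to the furan oxygen; one carbon stands between the two.

B: And the ring in `O=C1C[C@@H](c2ccoc2)O1`?

A: It has four members, C3, C9, C6 and O1 in that order, closed by the bond from O1 back to C3, so the reactant is a four-membered lactone.

B: What has to happen to that ring on the way to the two products?

A: Two of its bonds break, C9-C3 and C6-O1. They lie opposite each other in the ring, so the ring falls into two fragments of two ring atoms each.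

B: What do those fragments become?

A: The pair C3 and O1, with the carbonyl oxygen still on C3, is `O=[C:3]=[O:1]`, so O1-C3 rises to a double bond. The pair C9 and C6 stays on the furan ring as `[CH2:9]=[CH:6]c1ccoc1`, and C9-C6 rises to a double bond.

B: Does any new bond join atoms that were apart in the lactone?

A: No, each pair that ends up doubly bonded is already joined in the ring. The furan ring is drawn the same on both sides of the arrow, and none of its atoms carries a label.

B: How high is the saddle point of this step?

A: Each number in a solvent rests on single points at the gas-phase geometries, in electronic energy at B3LYP-D3(BJ)/def2-SVP, and is set against the gas phase; the barrier is counted from the minimum at the reactant end of the path; up to 0.5 kcal/mol counts as about the same. The calculation finds a barrier of 30.0 kcal/mol in the gas phase for this step.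

B: C3 ends up bearing two oxygens and no carbon.

A: Acetonitrile lowers the barrier by 6.4 kcal/mol in the conductor-like model and lowers it by 5.5 kcal/mol in SMD.

B: C6 ends up bearing the furan ring and one hydrogen.

A: Toluene lowers the barrier by 3.3 kcal/mol in the conductor-like model and lowers it by 2.6 kcal/mol in SMD.

B: In the conductor-like model the barrier comes out 3.1 kcal/mol lower in acetonitrile than in toluene.

A: The charges are IAO charges.

B: The labelled atoms are C3, the carbonyl carbon, O1, the ring oxygen, C6, the ring carbon with the furan ring, and C9, the methylene carbon, and at them C9-C3 and C6-O1 break while C9-C6 and O1-C3 rise to double bonds.

A: Signs aside, the labelled atoms bear 0.23 e more charge at the transition state than at the reactant end of the path.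

B: In every 100 steps computed alike whose labelled atoms bear over 0.10 e more charge, signs aside, at the transition state, acetonitrile in the conductor-like model lowers the barrier in 64, raises it in 15 and leaves it about the same in 21: this step belongs to the 64 with the lower barrier; in SMD acetonitrile lowers this step's barrier.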